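Which bonds have to go in `COC[C:11]1=[C:10](C)[C@H:5]2[N:7]=[N:4][C@:2]1(C)[N:9]=[N:8]2>>COC[c:11]1[c:2](C)[n:4][n:7][cH:5][c:10]1C.[N:8]#[N:9]`? Two break, C2-N9 and N8-C5, and nothing new is joined between atoms that were apart. Now look at what those two bonds hold. N8 and N9 form a bridge with a double bond between them, and that bridge spans C2 and C5. Cut both ends and N8 and N9 leave as dinitrogen, `N#N`.

What stays behind? C2, C11, C10, C5, N7 and N4 make a ring of six atoms in the reactant, and the same six atoms make the ring of the product `COC[c:11]1[c:10](C)[cH:5][n:7][n:4][c:2]1C`. The two ends of the bridge differ: C2 carries a methyl group, C5 a hydrogen. Of the other two ring carbons, C10 has a methyl group and C11 a methoxymethyl group. In that ring the reactant has its double bonds at C11-C10 and N7-N4, and on the way to the product C2-N4, C2-C11, C5-N7 and C5-C10 gain double-bond character. As drawn, from left to right, this step is a retro-Diels-Alder loss of dinitrogen from the bicyclic adduct of an azine and an alkyne.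

So here are two questions for you. How high is the saddle point of this step? And how far does that number differ from one level of theory to another? Here is how the comparison is set up. The saddle point and the minima on both sides were optimised at B3LYP-D3(BJ)/def2-SVP in the gas phase, and every other level is a single point on those geometries. Unless the sentence names something else, read every energy as electronic energy at B3LYP-D3(BJ)/def2-SVP in the gas phase and every barrier as measured from the reactant at its lowest located minimum.

Let us take the shifts before the barriers themselves. Begin with the dispersion term: what does it do at this saddle point? At B3LYP-D3(BJ)/def2-SVP, in electronic energy, the D3(BJ) dispersion term moves the barrier, counted from the reactant at its lowest located minimum, by 0.0 kcal/mol: the two values count as about the same. Now a second basis set: what does going to B3LYP-D3(BJ)/6-31G(d) do? With B3LYP-D3(BJ)/def2-SVP as the reference, B3LYP-D3(BJ)/6-31G(d)//B3LYP-D3(BJ)/def2-SVP moves the barrier, counted from the reactant at its lowest located minimum, by no more than 0.1 kcal/mol, in electronic energy in the gas phase: the two values count as about the same. Next, change functional and basis set at once: what does going to ωB97M-V/def2-TZVP do? With B3LYP-D3(BJ)/def2-SVP as the reference, ωB97M-V/def2-TZVP//B3LYP-D3(BJ)/def2-SVP moves the barrier, counted from the reactant at its lowest located minimum, by no more than 0.8 kcal/mol, in electronic energy in the gas phase: the two values count as about the same.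

You have the shifts. Now come the barriers themselves, in the same order of levels, and here PBE0-D3(BJ)/def2-TZVP joins the others. In the calculation, keeping the structures of the saddle point and of the minima on both sides as B3LYP-D3(BJ)/def2-SVP gave them, the barrier in electronic energy above the reactant at its lowest located minimum in the gas phase is 2.7 kcal/mol at B3LYP-D3(BJ)/def2-SVP, 2.7 kcal/mol at B3LYP/def2-SVP, 2.6 kcal/mol at B3LYP-D3(BJ)/6-31G(d), 3.8 kcal/mol at PBE0-D3(BJ)/def2-TZVP and 3.5 kcal/mol at ωB97M-V/def2-TZVP.

One more question for you: what about the two ends of the path, with the bridged reactant on one side and the ring product and dinitrogen on the other? At the geometry's own level, the calculation arrives at a -57.2 kcal/mol reaction energy in electronic energy between the separate, relaxed molecules of the two sides at B3LYP-D3(BJ)/def2-SVP in the gas phase. Next comes a -62.5 kcal/mol reaction energy in electronic energy between the separate, relaxed molecules of the two sides at B3LYP/def2-SVP//B3LYP-D3(BJ)/def2-SVP in the gas phase. Then you have a -55.4 kcal/mol reaction energy in electronic energy between the separate, relaxed molecules of the two sides at B3LYP-D3(BJ)/6-31G(d)//B3LYP-D3(BJ)/def2-SVP in the gas phase. The fourth entry is a -52.1 kcal/mol reaction energy in electronic energy between the separate, relaxed molecules of the two sides at PBE0-D3(BJ)/def2-TZVP//B3LYP-D3(BJ)/def2-SVP in the gas phase. And the fifth is a -59.6 kcal/mol reaction energy in electronic energy between the separate, relaxed molecules of the two sides at ωB97M-V/def2-TZVP//B3LYP-D3(BJ)/def2-SVP in the gas phase.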